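`Br[c:1]1o[cH:8][cH:6][cH:3]1.C1CC1[CH:9]=[O:5]>>Br[C@@:1]12O[C@@H:8]([CH:6]=[CH:3]1)[C@@H:9](C1CC1)[O:5]2`

`CO[c:1]1o[cH:8][cH:6][cH:3]1.C1CC1[CH:9]=[O:5]>>CO[C@:1]12O[C@H:8]([CH:6]=[CH:3]1)[C@H:9](C1CC1)[O:5]2`

The two reactions shown share their class: either one, taken from left to right as drawn, is a hetero-Diels-Alder reaction of a diene with a heterodienophile.

Both the bromo member and the methoxy member start from the same aldehyde, with a cyclopropyl ring on its carbonyl carbon C9 and with O5 as its oxygen. The other molecule on the left-hand side is in both cases a furan ring, in which C1 and C8 are the two carbons bonded to the ring oxygen, and C3 and C6 complete the ring. The right-hand side is one molecule in each member. It has two bonds that the left-hand side lacks: C8-C9 forms and C1-O5 forms, and a new six-membered ring of C1, C3, C6, C8, C9 and O5 closes. No bond between two atoms is gone outright. C3-C1, C8-C6 and C9-O5 each drop to a single bond, and C6-C3 rises to a double bond. The one group changed is the group on C1: a bromine atom in the bromo member, a methoxy group bonded through its oxygen in the methoxy member. On the left-hand side it sits directly on C1, an atom whose bonds change. On the right-hand side it is still on C1, which now also carries O5, the ring oxygen and C3.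

The structures of reactants and products were optimised once, at B3LYP-D3(BJ)/def2-SVP, and both levels use them; the four reaction energies are electronic energies, computed for the gas phase; lower means more negative or less positive, and a lower member is named only where the two differ by more than 1.0 kcal/mol; a reaction energy is, for both members, the difference between the separate, relaxed molecules of the two sides, left-hand side subtracted from right-hand side. The reaction energies at M06-2X/def2-TZVP are 5.7 kcal/mol (the bromo member) and -0.1 kcal/mol (the methoxy member); the difference comes to 5.8 kcal/mol, and the lower value belongs to the methoxy member. The bromo member's reaction energy at ωB97M-V/def2-TZVP amounts to 3.1 kcal/mol, the methoxy member's to -2.7 kcal/mol; the methoxy member's reaction energy is the lower of the two, by 5.8 kcal/mol. The difference, the methoxy member's reaction energy less the bromo member's, is what a formal exchange would cost or give: the methoxy member's reaction forwards together with the bromo member's backwards. From M06-2X/def2-TZVP to ωB97M-V/def2-TZVP, -2.6 kcal/mol is the shift of the bromo member's reaction energy and -2.6 kcal/mol that of the methoxy member's; the difference is -5.8 kcal/mol both times: unchanged to the tenth. The count for this class covers 527 pairs built from 530 reactions: one reaction energy shifts by 0.7 kcal/mol and a pair's difference by 0.2 kcal/mol (median sizes); in eight pairs out of ten the difference changes by 0.5 kcal/mol at most; of 373 pairs with a lower member at M06-2X/def2-TZVP, that member is still the lower at ωB97M-V/def2-TZVP in 354, the other one in none, and the call is too close in 19; that count includes this pair. Looking ahead to the next pair of this class, estimate the difference at ωB97M-V/def2-TZVP by the one at M06-2X/def2-TZVP; eight times out of ten the two lie within 0.5 kcal/mol; the ranking is kept in 354 of 373 ranked pairs; for a single reaction energy the median shift is 0.7 kcal/mol, two times the difference's 0.2 kcal/mol or more; the accuracy of either level is not what these counts test. The rule holds exactly here: the difference is the same to the tenth at both settings; the methoxy member stays the lower member, at M06-2X/def2-TZVP and at ωB97M-V/def2-TZVP.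

How often such an estimate holds was counted on some computed cases of the class; for further cases it may hold less often.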